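I start with what sits on the reacting atoms, and I take one member as drawn: `O=[N+]([O-])/[CH:3]=[CH:6]/[CH:1]=[CH2:9].CC(=O)/[CH:5]=[CH:8]/C(F)(F)F>>CC(=O)[C@H:5]1[CH2:9][CH:1]=[CH:6][C@@H:3]([N+](=O)[O-])[C@@H:8]1C(F)(F)F`. The diene is `[CH2:9]=[CH:1]/[CH:6]=[CH:3]/[N+](=O)[O-]`. I walk along its chain: C9, C1, C6, C3. C9 is a bare methylene end. C1 and C6 are the inner carbons, each with one hydrogen. C3 is the other outer carbon, and it carries the nitro group. The second molecule is `CC(=O)/[CH:5]=[CH:8]/C(F)(F)F`. Its double bond joins C5 and C8. C5 carries an acetyl group. C8 carries a trifluoromethyl group. So each carbon of that double bond has a group of its own, and one end of the diene has a group too.

Which bonds must change? I can settle that from the drawing. C9-C5 forms. C3-C8 forms. C1-C6 rises to a double bond. C9-C1 drops to a single bond, C6-C3 drops to a single bond, and C5-C8 drops to a single bond. This is one reaction step, and the reacting atoms form a ring of six atoms at the transition state. I check the product as well: `CC(=O)[C@H:5]1[CH2:9][CH:1]=[CH:6][C@@H:3]([N+](=O)[O-])[C@@H:8]1C(F)(F)F`. It is a six-membered ring with one double bond left in it, between C1 and C6. Three neighbouring ring carbons hold the groups: C3 has the nitro group, C8 has the trifluoromethyl group, and C5 has the acetyl group. C9 is now a ring methylene.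

What differs from member to member? Only the group on C3. I line up the other dienes: `[CH2:9]=[CH:1]/[CH:6]=[CH:3]/Br` has bromine there, `[CH2:9]=[CH:1]/[CH:6]=[CH:3]/Cl` has chlorine, and `[CH2:9]=[CH:1]/[CH:6]=[CH:3]/F` has fluorine. The second molecule is the same in all four. The new bonds are the same in all four too. The varied group therefore stands directly on a carbon that takes up a new bond, in every member. I can sort the members by the atom bound to C3. Three of them, the bromo, chloro and fluoro members, have a single halogen atom there. The nitro member has a nitrogen there, and that nitrogen bears two oxygens, with a formal plus charge on it and a formal minus charge on one oxygen. That gives me two groups: three halogens and one nitro.

What would one expect from these drawings alone? The forecaster reasoned that the group on C3 would govern the ranking. It argued that anything withdrawing density from the diene would raise the barrier. The forecaster thought that the nitro group would pull density out exactly where a new bond must form. An electron-poor diene facing an electron-poor alkene should be a poorly matched pair. The forecaster expected that the nitro member would have the highest barrier. The three halogens should lie closer to each other. The forecaster reasoned that each halogen would withdraw by induction and donate a lone pair. The forecaster took fluorine to have the strongest pull and, mistakenly for this comparison, only a weak donating lone pair: fluorine is the best π donor of the three halogens. On that premise, the forecaster judged that fluorine would leave the diene the least nucleophilic of the three. Bromine should be the least electronegative and the most polarizable, and on the same reasoning its diene should be the richest in electrons. Chlorine should fall between them. The forecaster concluded that the barriers would rise from bromo through chloro and fluoro to nitro.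

Now I need energies. Unless something else is named, an energy here is an electronic energy at ωB97M-V/def2-TZVP on geometries from B3LYP-D3(BJ)/def2-SVP in the gas phase, and a barrier is counted from the separated molecules. I go straight to the four barriers.

The blind forecast that the barriers would rise in the order the bromo member, the chloro member, the fluoro member and the nitro member does not hold: in rising order of the barrier in electronic energy above the separated molecules at ωB97M-V/def2-TZVP//B3LYP-D3(BJ)/def2-SVP in the gas phase: the fluoro member, 14.6 kcal/mol; the chloro member, 15.9 kcal/mol, and the bromo member, 16.0 kcal/mol, and the nitro member, 16.6 kcal/mol, about the same. Behind those four values lies a range of 2.0 kcal/mol between the lowest and the highest value of the barrier in electronic energy above the separated molecules at ωB97M-V/def2-TZVP//B3LYP-D3(BJ)/def2-SVP in the gas phase in the series.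

I ask about one other quantity at a time. The reaction energy comes next, and I keep the order in which I met the structures. For the nitro ring the calculation has a reaction energy of -47.3 kcal/mol in electronic energy between the separate, relaxed molecules of the two sides at ωB97M-V/def2-TZVP//B3LYP-D3(BJ)/def2-SVP in the gas phase for the nitro member. The bromo ring stands at a reaction energy of -48.3 kcal/mol in electronic energy between the separate, relaxed molecules of the two sides at ωB97M-V/def2-TZVP//B3LYP-D3(BJ)/def2-SVP in the gas phase for the bromo member. With chlorine on C3 there is a reaction energy of -46.7 kcal/mol in electronic energy between the separate, relaxed molecules of the two sides at ωB97M-V/def2-TZVP//B3LYP-D3(BJ)/def2-SVP in the gas phase for the chloro member. With fluorine on C3 there is a reaction energy of -47.3 kcal/mol in electronic energy between the separate, relaxed molecules of the two sides at ωB97M-V/def2-TZVP//B3LYP-D3(BJ)/def2-SVP in the gas phase for the fluoro member.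

Now the geometry at the saddle point. I begin with the bond that joins the methylene end to the acetyl carbon. In rising order of the length of C9-C5 at the transition state: the bromo member, 2.28 Å, and the chloro member, 2.28 Å, about the same; the nitro member, 2.33 Å, and the fluoro member, 2.34 Å, about the same. I turn to the other new bond, the one on the substituted diene end. For two members the optimised structures have C3-C8 measuring 2.20 Å at the transition state of the nitro member and C3-C8 measuring 2.24 Å at the transition state of the bromo member. For the remaining two they have C3-C8 measuring 2.23 Å at the transition state of the chloro member and C3-C8 measuring 2.19 Å at the transition state of the fluoro member.

Lengths alone leave me short of the electronic side, so bond orders come in here. Bond orders are Wiberg bond orders in the IAO basis, at B3LYP-D3(BJ)/def2-SVP. How evenly do the two new bonds develop? I note a synchronicity of 0.91 at the transition state of the nitro member and a synchronicity of 0.92 at the transition state of the bromo member. Beside them stand a synchronicity of 0.93 at the transition state of the chloro member and a synchronicity of 0.88 at the transition state of the fluoro member.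

How far along is the step as a whole? I read the averages member by member. The two forming bonds have made 35% of their change in bond order on average at the transition state of the nitro member, and the two forming bonds have made 34% of their change in bond order on average at the transition state of the bromo member. The two forming bonds have made 34% of their change in bond order on average at the transition state of the chloro member, and the two forming bonds have made 33% of their change in bond order on average at the transition state of the fluoro member. I split two of these averages by bond, taking one member from each of my two groups. In the nitro member, C9-C5 has made 31% of its change in bond order at the transition state of the nitro member, and C3-C8 has made 38% of its change in bond order. In the fluoro member, C9-C5 has made 29% of its change in bond order at the transition state of the fluoro member, and C3-C8 has made 37% of its change in bond order. One statement about position on the path remains, and I commit to it: the transition state is early in all four members.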